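At the reactant end of the path stand the nitrone `CC[N+:6](=[CH2:9])[O-:1]` and the alkene `CO[C:3](C)=[CH2:7]`, each with every bond as drawn. In the nitrone, N6 carries the positive charge, an ethyl group and a double bond to the methylene carbon C9. N6 is also bonded to O1, which carries the negative charge. In the alkene, C3 carries a methyl group and a methoxy group, and a double bond joins it to the methylene carbon C7. The product end of the path holds `CC[N:6]1[CH2:9][C@@:3](C)(OC)[CH2:7][O:1]1`. The step drawn here, read from left to right, is a 1,3-dipolar cycloaddition of a nitrone to an alkene.

Setting the two sides of the drawing against each other shows which bonds must change. C9-C3 forms, and O1-C7 forms. C9-N6 drops to a single bond, and C3-C7 drops to a single bond. The drawn product has a ring of five atoms and carries no formal charge. The atoms C9, N6 and O1 of the nitrone and the atoms C3 and C7 of the alkene make up this ring. In it, O1 is bonded to N6 and C7, and C3 is bonded to C9 and C7. The ethyl group stays on N6, while the methyl and methoxy groups stay on C3. The transition state on this path is exo, with methyl as the reference group on the alkene.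

Unless something else is named, an energy here is an electronic energy at B3LYP-D3(BJ)/def2-SVP in the gas phase, and a barrier is counted from the complex of the two partners. By bond order is meant the Wiberg bond order in the IAO basis. How far apart do C9 and C3 stand, and O1 and C7, at a point on the climb? In the calculation, the point at 27% of the stretch of the path in which the bonds change has an electronic energy at B3LYP-D3(BJ)/def2-SVP in the gas phase of 14.2 kcal/mol above the complex of the two partners, with 2.37 Å for C9-C3 (bond order 0.16), 2.33 Å for O1-C7 (0.15).

Where does the transition state lie? The transition state lies at 48% of the stretch of the path in which the bonds change. Judged by how far the bond changes have come, the transition state is early. As computed, the path has a single stage.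

How high is the barrier at that saddle point? The calculation gives an 18.4 kcal/mol barrier at B3LYP-D3(BJ)/def2-SVP in the gas phase, in electronic energy, above the complex of the two partners. Beside it stands a 21.6 kcal/mol barrier at ωB97M-V/def2-TZVP//B3LYP-D3(BJ)/def2-SVP in the gas phase, in electronic energy, above the complex of the two partners.

What lengths and bond orders do C9-C3 and O1-C7 have on the far side of the saddle point? In the computed path, the point at 76% of the stretch of the path in which the bonds change has an electronic energy at B3LYP-D3(BJ)/def2-SVP in the gas phase of 5.8 kcal/mol above the complex of the two partners, with 1.75 Å for C9-C3 (bond order 0.80), 1.89 Å for O1-C7 (0.69). The point at 76% of that stretch is not the path's end: its energy stands 26.2 kcal/mol above the minimum at the product end of the path. The step has a reaction energy of -20.4 kcal/mol at B3LYP-D3(BJ)/def2-SVP in the gas phase, in electronic energy, between the minima at the two ends of the path.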